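Which number is "the barrier" of this step, when one saddle point can be quoted in several ways?

Start with the drawing: `CC[CH:7]=[N+:6]=[N-:4].COC(=O)C[C:9](C)=[CH2:2]>>CC[C@@H:7]1[N:6]=[N:4][C@:9](C)(CC(=O)OC)[CH2:2]1`. C7 carries an ethyl group and one hydrogen, and it is bonded to N6, which stands between C7 and the end nitrogen N4. As drawn, N6 bears the positive formal charge and N4 the negative one; the product has neither. On the alkene, C2 is a methylene end. Its partner C9 carries a methyl group and a methylene link to the ester group. Two bonds form, C7-C2 and N4-C9, and a ring of five atoms closes, made of C7, N6, N4, C9 and C2. C7-N6 drops to a single bond, and C2-C9 drops to a single bond as well. As drawn, from left to right, this step is a 1,3-dipolar cycloaddition of a diazo compound to an alkene.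

What is open? How high is the saddle point, in which kind of energy, and counted from which zero? We need one convention to begin with. The level is ωB97M-V/def2-TZVP//B3LYP-D3(BJ)/def2-SVP in the gas phase, the energies are given in electronic energy and a barrier is counted from the separated molecules, unless something else is named. On that footing the step has a barrier of 13.7 kcal/mol above the separated molecules, in electronic energy at ωB97M-V/def2-TZVP//B3LYP-D3(BJ)/def2-SVP in the gas phase.

Now go through the kinds of energy, one at a time. Zero-point energy is the vibrational energy that a molecule keeps even in its lowest state. Including it, the step has a barrier of 15.4 kcal/mol above the separated molecules, in electronic energy with zero-point energy at ωB97M-V/def2-TZVP//B3LYP-D3(BJ)/def2-SVP in the gas phase. Enthalpy comes next, and here the step has a barrier of 14.5 kcal/mol above the separated molecules, in enthalpy at ωB97M-V/def2-TZVP//B3LYP-D3(BJ)/def2-SVP in the gas phase. Seen as a shift, at B3LYP-D3(BJ)/def2-SVP in the gas phase, enthalpy in place of electronic energy moves the barrier, counted from the separated molecules, by 0.8 kcal/mol: the two values count as about the same. Then comes free energy, where the step has a barrier of 30.1 kcal/mol above the separated molecules, in free energy (harmonic, 1 atm) at ωB97M-V/def2-TZVP//B3LYP-D3(BJ)/def2-SVP in the gas phase. A different treatment of the low modes leaves the step with a barrier of 29.7 kcal/mol above the separated molecules, in free energy (low modes after Grimme, 1 atm) at ωB97M-V/def2-TZVP//B3LYP-D3(BJ)/def2-SVP in the gas phase. Seen as a shift, at B3LYP-D3(BJ)/def2-SVP in the gas phase, free energy (low modes after Grimme, 1 atm) in place of electronic energy raises the barrier, counted from the separated molecules, by 16.0 kcal/mol. The standard state is the remaining switch. With the harmonic treatment, the step has a barrier of 28.3 kcal/mol above the separated molecules, in free energy (harmonic, 1 M) at ωB97M-V/def2-TZVP//B3LYP-D3(BJ)/def2-SVP in the gas phase. With the low modes after Grimme, it has a barrier of 27.8 kcal/mol above the separated molecules, in free energy (low modes after Grimme, 1 M) at ωB97M-V/def2-TZVP//B3LYP-D3(BJ)/def2-SVP in the gas phase.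

Every count up to here starts from the separated molecules. The two partners also form a complex, and that minimum at the reactant end of the path is a starting point of its own. Counted from there, the step has a barrier of 19.6 kcal/mol above the complex of the two partners, in electronic energy at ωB97M-V/def2-TZVP//B3LYP-D3(BJ)/def2-SVP in the gas phase. Turning to free energy from the same complex, the step has a barrier of 22.0 kcal/mol above the complex of the two partners, in free energy (low modes after Grimme, 1 atm) at ωB97M-V/def2-TZVP//B3LYP-D3(BJ)/def2-SVP in the gas phase. How far apart do the two zeros lie? Counted from the complex of the two partners the barrier in electronic energy at B3LYP-D3(BJ)/def2-SVP in the gas phase is 8.6 kcal/mol higher than counted from the separated molecules. The depth of the complex is no sharp number here: in a double-zeta basis close partners borrow each other's basis functions, and that lowers both the complex and the transition state by a few kcal/mol against the separated molecules.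

That leaves the far end of the path, the ring with its nitrogen-nitrogen double bond. The path has a -26.7 kcal/mol reaction energy between the minima at the two ends of the path, in electronic energy at B3LYP-D3(BJ)/def2-SVP in the gas phase. The step has a -34.9 kcal/mol reaction energy between the minima at the two ends of the path, in electronic energy at ωB97M-V/def2-TZVP//B3LYP-D3(BJ)/def2-SVP in the gas phase.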